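Take the structure you asked about: `COC(=O)C1=CO[C@@H]([O:9][C@H:8]2[C@H:3]([O:7]C(C)=O)[C@@H:1]([O:6]C(C)=O)[C@H:10]([O:5]C(C)=O)[C@@H:4]([CH2:2]O)[O:11]2)[C@@H]2[C@@H](C)[C@@H](OC(C)=O)C[C@H]12`. You wanted to know how its sugar ring moves, and the walk there starts at the methyl ester at the far end. That ester sits on a ring holding an oxygen and a carbon-carbon double bond, and this ring is fused to a carbocycle bearing a methyl and an acetate. The acetal carbon of the oxygen ring carries O9, and O9 leads to C8 of the sugar ring, C8-C3-C1-C10-C4-O11, with O11 closing back onto C8. That ring is the moving part. No bond forms or breaks: this is a tetrahydropyran ring passing out of its chair. Its carbons carry acetate oxygens and a hydroxymethyl arm. O9 on C8 is equatorial, O7 on C3 is equatorial, O6 on C1 is equatorial, O5 on C10 is equatorial and C2 on C4 is equatorial in the starting chair. The neural network potential OrbMol v2 gave both geometries and energies.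

Working from the drawing alone, the forecaster judged that the substituents already sat as comfortably as they could, which made the start a deep minimum that would cost energy to leave. The baseline was the unsubstituted parent oxygen ring, with its usual price for the twist-boat and for the barrier on the way there. The forecaster reasoned that pushing through the flattened region would eclipse the neighbouring acetate oxygens on C3, C1 and C10 and add somewhat to the barrier, while the twist-boat would turn some groups pseudo-axial or flagpole-like and impose dipole and gauche penalties on the vicinal acetates. Against this, O9 on the acetal carbon C8 could tilt towards a pseudo-axial position and regain some stabilisation from the lone pairs of O11. The hydroxyl on C2 could reach an acetate carbonyl and the flexible acetates could fold into dispersion contacts, though these were thought to help less at the barrier, where the geometry was tight. The forecaster therefore settled on a barrier slightly above the parent's and a twist-boat somewhat dearer than the parent's too.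

A chair stands at the start and a twist-boat at the end. Gas-phase electronic energy is meant, measured from the first minimum. Climbing out of the chair, the ring crosses a saddle point 8.0 kcal/mol above the start. The barrier is that of a single initial conformer. For the barrier the guess was 11.0 kcal/mol, 3.0 kcal/mol too high. The potential approximates ωB97M-V/def2-TZVPD. At the top of the barrier the ring's puckering amplitude comes to 0.53 Å; it is 0.56 Å in the chair and 0.73 Å in the twist-boat. The step ends 2.4 kcal/mol above its start. For end minus start the guess came to 6.8 kcal/mol, 4.4 kcal/mol too high. Seen from the twist-boat, the same saddle stands as a barrier of 5.6 kcal/mol for the way back. This is the first leg of a ring inversion; the way on to the other chair was not computed.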